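The problem as it is set. Take the rearrangement `C[C:2](C)(O)[C:6](O)(O)[CH2:1][OH:4]>>C[C:2](C)(O)[CH2:1][C:6](O)(O)[OH:4]`. How high is the barrier, and where along the path does the transition state lie? The convention is this: barriers are counted from the minimum at the reactant end of the path; unless something else is named they are given in electronic energy, in the gas phase, at B3LYP-D3(BJ)/def2-SVP.

I start with the drawing. C6 carries two hydroxyl groups, the carbinol carbon C2 and the methylene C1. C1 carries the hydroxyl oxygen O4. In the product C2 sits on C1 and O4 sits on C6. So C2-C1 forms and C6-O4 forms, while C6-C2 breaks and C1-O4 breaks. The link between C1 and C6 stays. Two groups trade places across it. The reacting atoms make a ring of four atoms at the saddle point.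

What does a solver without a computer say? The forecaster pictured both migrating groups bridging the two carbons in one motion. It reasoned that stretching two strong single bonds at once should be costly. The forecaster thought the hydroxyl and methyl groups on the migrating carbon would ease the shift somewhat. For the oxygen, the forecaster expected an almost symmetric bridge, and it expected the forming contact to be slightly the shorter of the two.

Now the energy. My first question gets an 89.7 kcal/mol barrier in electronic energy above the minimum at the reactant end of the path at B3LYP-D3(BJ)/def2-SVP in the gas phase from the calculation. The blind forecast of 52.0 kcal/mol for the barrier in electronic energy above the minimum at the reactant end of the path at B3LYP-D3(BJ)/def2-SVP in the gas phase was 37.7 kcal/mol too low.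

Next the geometry. The optimised saddle point has C2-C1 at 2.20 Å and C6-O4 at 2.19 Å and C6-C2 at 2.47 Å and C1-O4 at 1.86 Å at the transition state. On the forming oxygen contact, the forecast of 1.90 Å for C6-O4 was 0.29 Å too short. The forecast of 1.95 Å for C1-O4 was 0.09 Å too long, which counts as a hit.

How far has each bond gone? A definition is due: by bond order is meant the Wiberg bond order in the IAO basis, by charge the IAO charge. Among the breaking bonds, the bond order of C6-C2 at the transition state, 0.13, is smaller than that of C1-O4, 0.44. Along the same line, along the path C6-O4 lags behind C6-C2. Over the whole set, on average the four forming and breaking bonds stand at 49% of their change in bond order at the transition state. That leaves the position to commit to, and the transition state is central.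

Answer: a barrier of 89.7 kcal/mol in electronic energy above the minimum at the reactant end of the path at B3LYP-D3(BJ)/def2-SVP in the gas phase; a central transition state. B3LYP-D3(BJ)/def2-SVP puts this step's barrier too low: on the same geometries ωB97M-V/def2-TZVP gives 97.6 kcal/mol.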